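On the left of `C[C:2]1(O)[N:1]=[N:6][C:4](C)(C)[O:5]1>>C[C:2](O)=[O:5].C[C:4](C)=[N+:6]=[N-:1]` stands a five-membered ring made of C2, N1, N6, C4 and O5. C2 carries a methyl group and a hydroxy group, and inside the ring it is bound to N1 and O5. C4 carries two methyl groups, and inside the ring it is bound to N6 and O5. N1 and N6 are joined by a double bond. O5 links C2 and C4 on the other side of the ring, so each of the two substituted carbons has one nitrogen and the same oxygen as ring neighbours.

Reading across the arrow, the ring gives two molecules. C2-N1 breaks and C4-O5 breaks, so the two substituted carbons each part from one ring neighbour. C2-O5 rises to a double bond, and C2 keeps its methyl and hydroxy groups in the carboxylic acid on the right, with O5 as its carbonyl oxygen. C4-N6 rises to a double bond, and C4 keeps its two methyl groups in the diazo compound. There N6 stays bound to N1 and C4 and bears a positive formal charge, while N1 is the terminal nitrogen and bears a negative one.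

Two ring bonds have to break. How many stages does the path pass through? The path has a single stage.

From the ring on the left the path can now be followed. What follows is electronic energy at B3LYP-D3(BJ)/def2-SVP in the gas phase wherever nothing else is named, with each barrier counted from the minimum at the reactant end of the path. The bond orders are of Wiberg's kind, in the IAO basis. Take the two bonds that break, C2-N1 and C4-O5, in the calculated path: at 3% of the stretch of the path in which the bonds change the electronic energy at B3LYP-D3(BJ)/def2-SVP in the gas phase is 5.8 kcal/mol above the minimum at the reactant end of the path, with C2-N1 at 1.57 Å (bond order 0.86), C4-O5 at 1.53 Å (0.86).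

How high does the path climb? The calculation gives a 30.4 kcal/mol barrier in electronic energy above the minimum at the reactant end of the path at B3LYP-D3(BJ)/def2-SVP in the gas phase. Beside it stands a 38.4 kcal/mol barrier in electronic energy above the minimum at the reactant end of the path at ωB97M-V/def2-TZVP//B3LYP-D3(BJ)/def2-SVP in the gas phase.

Where does the transition state lie? The transition state lies at 49% of the stretch of the path in which the bonds change, and judged by how far the bond changes have come, the transition state is central.

Do C2-N1 and C4-O5 change together or one after the other? C2-N1 reaches half of its change at 49% of the stretch of the path in which the bonds change, and C4-O5 reaches half of its change at 38% of that stretch.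

Look again at the distance across C2-N1 and C4-O5: at 100% of the stretch of the path in which the bonds change the electronic energy at B3LYP-D3(BJ)/def2-SVP in the gas phase is 13.6 kcal/mol above the minimum at the reactant end of the path, with C2-N1 at 2.46 Å (bond order 0.07), C4-O5 at 2.46 Å (0.03).

The point at 100% of that stretch is not the path's end: its energy stands 11.1 kcal/mol above the minimum at the product end of the path. The step carries a reaction energy of 2.5 kcal/mol in electronic energy between the minima at the two ends of the path at B3LYP-D3(BJ)/def2-SVP in the gas phase. B3LYP-D3(BJ)/def2-SVP puts this step's reaction energy too low: on the same geometries ωB97M-V/def2-TZVP gives +12.5 kcal/mol.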